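`CC(C)(C)O/[CH:3]=[CH:5]/[O:8][CH2:1][C:2]#[CH:7]>>CC(C)(C)O[C@H:3]([CH:7]=[C:2]=[CH2:1])[CH:5]=[O:8]`

`c1ccc(O/[CH:3]=[CH:5]/[O:8][CH2:1][C:2]#[CH:7])cc1>>c1ccc(O[C@@H:3]([CH:7]=[C:2]=[CH2:1])[CH:5]=[O:8])cc1`

The two reactions drawn here belong to one class: read from left to right, each is a propargyl Claisen-type [3,3]-sigmatropic rearrangement to an allene.

The single change between the two structures is the group on C3: the tert-butoxy member bears a tert-butoxy group there, the phenoxy member a phenoxy group. That group sits directly on an atom that gains a bond, and its oxygen stands outside the reacting atoms. Everything else in the two reactants is drawn alike. Each reactant is an alkene whose two carbons both carry oxygen: C3 holds the varied group, and C5 holds O8. From O8 a propargyl chain runs through the methylene carbon C1 and C2 to the terminal alkyne carbon C7. In both members one bond forms, C3-C7, and one breaks, O8-C1; the reacting atoms C3, C5, O8, C1, C2 and C7 form a ring of six atoms at the transition state. The other bonds of that ring are redrawn: C5-O8 rises to a double bond, C3-C5 drops to a single bond, C1-C2 rises to a double bond, and C2-C7, triple in the reactant, is double in the product. Each product is an aldehyde, with C5 as its carbonyl carbon and O8 as its oxygen. C3 now carries hydrogen, the varied group, C5 and C7, and the allene runs from C7 through C2 to the methylene end C1.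

A gap is called only where it is larger than 1.0 kcal/mol; the numbers compared are electronic energies at B3LYP-D3(BJ)/def2-SVP; both media use one set of geometries, optimised in the gas phase; both members' barriers are counted from the reactant at its lowest located minimum.

The tert-butoxy member's barrier stands at 23.1 kcal/mol and the phenoxy member's at 24.0 kcal/mol in the gas phase, a gap of 0.9 kcal/mol: too close to call.

In a conductor-like polarizable continuum model of toluene the barrier is 23.1 kcal/mol for the tert-butoxy member and 24.4 kcal/mol for the phenoxy member: the tert-butoxy member has the lower barrier, by 1.3 kcal/mol.

The change from the gas phase to the conductor-like model of toluene moves the tert-butoxy member's barrier by 0.0 kcal/mol and the phenoxy member's by +0.4 kcal/mol; the gap between the two, counted as the phenoxy member's barrier less the tert-butoxy member's, changes from +0.9 kcal/mol to +1.3 kcal/mol, by 0.4 kcal/mol.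

Among 80 counted pairs that 55 reactions of the class form, 0.3 kcal/mol is the median size of a barrier's move and 0.2 kcal/mol that of a gap's; eight of ten gaps move by 0.3 kcal/mol or less; of the 65 pairs whose gap is called in the gas phase, the order in the conductor-like model of toluene is the same in 65, the reverse in none and too close to call in none; this pair is one of those counted.

As for a further pair of this class, carry the gap over from the gas phase to the conductor-like model of toluene unchanged and allow 0.3 kcal/mol, which covers eight cases of ten; the barriers themselves move somewhat further: 0.3 kcal/mol in the median against 0.2 kcal/mol, less than twice as far; the 0.3 kcal/mol comes from the spread of the gaps' moves and says nothing of the error of the continuum model.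

For this pair the gap's move is 0.4 kcal/mol: beyond the 0.3 kcal/mol that covers eight cases of ten; too close to call in the gas phase, the pair's order is called in the conductor-like model of toluene: the tert-butoxy member has the lower barrier.

How often such an estimate holds was counted on some computed cases of the class; for further cases it may hold less often.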